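Start with what sits at the reacting atoms in `CC(C)/[CH:3]=[S+:4]/[O-:9].c1cc([CH:6]=[CH2:2])co1>>CC(C)[C@H:3]1[S:4][O:9][C@H:6](c2ccoc2)[CH2:2]1`. C3 carries an isopropyl group and a hydrogen, and a double bond joins it to S4. S4 bears O9, which holds the negative charge as drawn. On the other partner, C6 carries the furan ring, while C2 is a bare methylene end. What has to change? C3-C2 forms and O9-C6 forms. The product as drawn holds a five-membered ring.

As drawn, from left to right, this step is a 1,3-dipolar cycloaddition of a sulfine (a thiocarbonyl oxide) to an alkene.

What should you expect from the structures alone? The forecaster judged the sulfine to be a reasonable but unremarkable dipole. It expected conjugation with the furan to activate the alkene moderately. Reorganising the conjugated vinylfuran should cost some energy. It expected a barrier below that of an unactivated alkene. For the whole step, the forecaster reasoned that two new single bonds would replace the carbon-carbon pi bond and the weak carbon-sulfur pi bond. It argued that neutralising the charge-separated dipole should help as well. It expected costs from ring closure, from lost conjugation between the vinyl group and the furan and from the weak sulfur-oxygen single bond. The forecaster concluded that the net result should be clearly exothermic.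

Now turn to the calculation. The level is ωB97M-V/def2-TZVP//B3LYP-D3(BJ)/def2-SVP in the gas phase and the energies are given in electronic energy, unless something else is named; a barrier is counted from the separated molecules. The path computed for this step runs through the exo saddle point.

How high is the climb? The saddle point stands at a barrier in electronic energy above the separated molecules at ωB97M-V/def2-TZVP//B3LYP-D3(BJ)/def2-SVP in the gas phase that comes to 18.4 kcal/mol.

The blind forecast of 15.0 kcal/mol for the barrier in electronic energy above the separated molecules at ωB97M-V/def2-TZVP//B3LYP-D3(BJ)/def2-SVP in the gas phase was 3.4 kcal/mol too low.

But which energy do you mean by the barrier? With zero-point energy included, you reach a barrier in electronic energy with zero-point energy above the separated molecules at ωB97M-V/def2-TZVP//B3LYP-D3(BJ)/def2-SVP in the gas phase that comes to 19.7 kcal/mol. Enthalpy brings a barrier in enthalpy above the separated molecules at ωB97M-V/def2-TZVP//B3LYP-D3(BJ)/def2-SVP in the gas phase that comes to 19.2 kcal/mol. The harmonic free energy gives a barrier in free energy (harmonic, 1 atm) above the separated molecules at ωB97M-V/def2-TZVP//B3LYP-D3(BJ)/def2-SVP in the gas phase that comes to 32.4 kcal/mol. Treating the low modes after Grimme gives a barrier in free energy (low modes after Grimme, 1 atm) above the separated molecules at ωB97M-V/def2-TZVP//B3LYP-D3(BJ)/def2-SVP in the gas phase that comes to 33.6 kcal/mol.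

What is a standard state? It is the reference at which each species enters a free energy, and for dissolved species that reference is a fixed molar concentration instead of a gas pressure. On the molar scale, the harmonic treatment gives a barrier in free energy (harmonic, 1 M) above the separated molecules at ωB97M-V/def2-TZVP//B3LYP-D3(BJ)/def2-SVP in the gas phase that comes to 30.5 kcal/mol. The Grimme treatment on that scale gives a barrier in free energy (low modes after Grimme, 1 M) above the separated molecules at ωB97M-V/def2-TZVP//B3LYP-D3(BJ)/def2-SVP in the gas phase that comes to 31.7 kcal/mol.

From where do you count? So far the zero has been the separated molecules. The two partners also form a complex at the reactant end of the path, and from that minimum you get a barrier in electronic energy above the complex of the two partners at ωB97M-V/def2-TZVP//B3LYP-D3(BJ)/def2-SVP in the gas phase that comes to 24.2 kcal/mol. The same zero gives a barrier in free energy (harmonic, 1 M) above the complex of the two partners at ωB97M-V/def2-TZVP//B3LYP-D3(BJ)/def2-SVP in the gas phase that comes to 27.6 kcal/mol. The two zeros can also be compared directly: counted from the complex of the two partners the barrier in electronic energy at B3LYP-D3(BJ)/def2-SVP in the gas phase is 9.0 kcal/mol higher than counted from the separated molecules. Keep basis-set superposition in mind: with a double-zeta basis, partners that sit close use each other's basis functions, so the complex and the saddle point both come out a few kcal/mol too low relative to the separated molecules.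

Where does the step lead? The two sides stand apart by a reaction energy in electronic energy between the separate, relaxed molecules of the two sides at ωB97M-V/def2-TZVP//B3LYP-D3(BJ)/def2-SVP in the gas phase that comes to -33.6 kcal/mol.

The blind forecast of -31.0 kcal/mol for the reaction energy in electronic energy between the separate, relaxed molecules of the two sides at ωB97M-V/def2-TZVP//B3LYP-D3(BJ)/def2-SVP in the gas phase was 2.6 kcal/mol too high.

The path itself shows a reaction energy in electronic energy between the minima at the two ends of the path at ωB97M-V/def2-TZVP//B3LYP-D3(BJ)/def2-SVP in the gas phase that comes to -27.7 kcal/mol.

It also carries a reaction energy in electronic energy between the minima at the two ends of the path at B3LYP-D3(BJ)/def2-SVP in the gas phase that comes to -32.9 kcal/mol.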